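Two bonds have to be made in the step `c1ccc([C:5]#[N+:4][S-:3])cc1.C[C:7](c1ncco1)=[CH2:2]>>C[C@@:7]1(c2ncco2)[C:5](c2ccccc2)=[N:4][S:3][CH2:2]1`: C5-C7 and S3-C2. Nothing has to be broken outright. C7-C2, a double bond on the left, drops to a single bond on the right, and C5-N4, drawn triple on the left, stands double on the right. As drawn, from left to right, this step is a 1,3-dipolar cycloaddition of a nitrile sulfide to an alkene.

The nitrile sulfide `c1ccc([C:5]#[N+:4][S-:3])cc1` carries a chain of three atoms, S3, N4 and C5, with a formal negative charge on S3 and a formal positive charge on N4; C5 bears the phenyl ring. The alkene `C[C:7](c1ncco1)=[CH2:2]` has its double bond between C7 and C2. C2 is a bare methylene end, while C7 bears a methyl group and an oxazole ring, joined through the ring carbon that lies between nitrogen and oxygen. The two ends of the chain are the atoms that meet the alkene: C5 bonds to C7, and S3 bonds to C2. Read around the new ring of `C[C@@:7]1(c2ncco2)[C:5](c2ccccc2)=[N:4][S:3][CH2:2]1`, the atoms run C7, C5, N4, S3, C2 and back to C7. The product holds a five-membered ring with one sulfur and one nitrogen in it. In the drawn product C7 is bonded to four carbon atoms, C5 keeps its phenyl ring and its double bond to N4, and S3 is bonded to N4 and C2.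

For the numbers that now enter, the level is B3LYP-D3(BJ)/def2-SVP in the gas phase, the energies are given in electronic energy and a barrier is counted from the complex of the two partners, unless something else is named. The bond orders are of Wiberg's kind, in the IAO basis. In the calculation, the path runs in one stage.

The atoms to look at are the pairs C5 and C7, S3 and C2. 27% of the way along the stretch of the path in which the bonds change, the electronic energy at B3LYP-D3(BJ)/def2-SVP in the gas phase lies 12.0 kcal/mol above the complex of the two partners; C5-C7 measures 2.57 Å (bond order 0.09), S3-C2 measures 2.64 Å (0.19).

Where on the path does the transition state lie? The transition state is reached at 46% of the stretch of the path in which the bonds change. How high is the barrier there? The calculation gives a barrier that comes to 15.2 kcal/mol above the complex of the two partners, in electronic energy at B3LYP-D3(BJ)/def2-SVP in the gas phase. Beside it stands a barrier that comes to 16.3 kcal/mol above the complex of the two partners, in electronic energy at ωB97M-V/def2-TZVP//B3LYP-D3(BJ)/def2-SVP in the gas phase.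

How far have the two forming bonds come at that saddle point? At the transition state the two forming bonds stand, on average, at 34% of their change in bond order; under 40% counts as early and over 60% as late, so it is early; the per cent of the stretch measures something else, the place on the way.

C5-C7 and S3-C2 are the bonds to read again. 50% of the way along the stretch of the path in which the bonds change, the electronic energy at B3LYP-D3(BJ)/def2-SVP in the gas phase lies 15.0 kcal/mol above the complex of the two partners; C5-C7 measures 2.27 Å (bond order 0.30), S3-C2 measures 2.44 Å (0.45).

From the point at 50% of that stretch the energy has 43.6 kcal/mol yet to fall to the minimum at the product end of the path. The calculation finds a reaction energy of -28.6 kcal/mol between the minima at the two ends of the path, in electronic energy at B3LYP-D3(BJ)/def2-SVP in the gas phase. This step's reaction energy is better taken from ωB97M-V/def2-TZVP, which on the same geometries gives -39.7 kcal/mol.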